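Question: what does "the barrier" of the rearrangement of `[CH2:8]=[CH:5][O:3][C@@H:2]([CH:7]=[CH2:1])OC` to `CO/C=C/CCC=O` mean, and how does its value depend on the kind of energy, the starting point and the level of theory?

C2 carries a methoxy group, the oxygen O3 and the vinyl group made of C7 and C1. O3 in turn bears the vinyl group made of C5 and C8. In the step C8-C1 forms and O3-C2 breaks. C5-O3 rises to a double bond and so does C2-C7, while C8-C5 drops to a single bond and so does C7-C1. The six reacting atoms form a ring at the transition state, in a chair shape.

The forecaster reasoned that positive character would build on C2 as its bond to O3 stretches. It expected the methoxy oxygen to donate a lone pair there, so the barrier should come out below that of an unsubstituted parent. For the reaction energy the forecaster reasoned that the new carbonyl group would drive the step. It expected the gain of an enol ether and the loss of two oxygens on one carbon to cancel.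

On the convention: barriers are counted from the reactant at its lowest located minimum; unless something else is named they are given in electronic energy, in the gas phase, at M06-2X/def2-TZVP//B3LYP-D3(BJ)/def2-SVP. The calculation gives a barrier of 31.1 kcal/mol. On the height, the forecast of 25.0 kcal/mol for the barrier came out 6.1 kcal/mol too low. On the energy of the whole step, the blind forecast of -19.0 kcal/mol for the reaction energy between the separate, relaxed molecules of the two sides at M06-2X/def2-TZVP came out 4.8 kcal/mol too low.

Zero-point energy is the vibrational energy that a molecule keeps even at absolute zero. At this level going from electronic energy to electronic energy with zero-point energy lowers the barrier by 1.4 kcal/mol. Enthalpy adds the thermal energy content. Here going from electronic energy to enthalpy lowers the barrier by 1.7 kcal/mol. Free energy adds the entropy term, with every vibration taken as harmonic. At this level going from electronic energy to free energy (harmonic, 1 atm) moves the barrier by 0.7 kcal/mol, which counts as about the same.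

The second choice is the starting point. The calculation also gives a barrier of 28.6 kcal/mol in electronic energy above the minimum at the reactant end of the path at M06-2X/def2-TZVP//B3LYP-D3(BJ)/def2-SVP in the gas phase.

The third choice is the level of theory, on one geometry. In this comparison the same saddle point gives a barrier in electronic energy above the reactant at its lowest located minimum of 24.0 kcal/mol at B3LYP-D3(BJ)/def2-SVP, 21.6 kcal/mol at B3LYP-D3(BJ)/def2-TZVP, 33.8 kcal/mol at M06-2X/def2-SVP, 27.1 kcal/mol at PBE0-D3(BJ)/def2-SVP and 31.1 kcal/mol at M06-2X/def2-TZVP.

The last variant blends each vibration's entropy between a harmonic oscillator and a free rotor, with more of the rotor the softer the vibration, and changes the standard state. The calculation then gives a barrier of 30.1 kcal/mol in free energy (low modes after Grimme, 1 M) above the reactant at its lowest located minimum at M06-2X/def2-TZVP//B3LYP-D3(BJ)/def2-SVP in the gas phase.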